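Let us put on the board what the forecaster could see, and what not. It had the two drawn sides of the step, `C[CH:8](C)[N:6]=[CH2:1]>>C[C:8](C)=[N+:6]=[CH-:1].[H][H]`, the list of bonds that change, and the method and medium. It had no geometry, no energy and no bond order from the calculation.

What anyone can read off the drawing is this. In `[CH2:1]=[N:6][CH:8](C)C` the nitrogen N6 sits between two carbons. C1 is the methylene carbon of the double bond to nitrogen and bears H1. C8 is the carbon with two methyl groups and bears H8. C1-H1 breaks, C8-H8 breaks, and H1-H8 forms, giving `[H][H]`. What stays is `[CH-:1]=[N+:6]=[C:8](C)C`, drawn with a positive formal charge on N6, a negative one on C1, and double bonds from N6 to both carbons.

Now the reasoning from these drawings alone. The forecaster reasoned that two strong bonds to hydrogen would be given up for one new bond between the hydrogens and one added pi bond to nitrogen. It thought the charge-separated product would be a poor return for that. The forecaster argued that the methyl groups on C8 should help the positive character there somewhat, while the negative end at C1 should find no support. It pictured the two hydrogens as starting apart at opposite ends of the chain, so that they would have to swing toward each other. The forecaster concluded that the barrier should be very high for a thermal step. It reasoned that so costly a product should push the saddle point toward the product side, so both breaking bonds would be stretched there. The forecaster expected C8-H8 to be stretched somewhat less than C1-H1, because it thought the tertiary carbon would give up its hydrogen more readily.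

We turn to the optimised structures, geometry first. Both bonds to hydrogen begin alike, with a C1-H1 distance of 1.11 Å at the reactant end of the path and a C8-H8 distance of 1.11 Å. At the saddle point we find a C1-H1 distance of 1.70 Å at the transition state. On this bond, the forecast of 1.55 Å for C1-H1 is 0.15 Å shorter than the calculated value and counts as a hit. The other breaking bond shows a C8-H8 distance of 1.82 Å. The forecast of 1.50 Å for C8-H8 is 0.32 Å shorter than the calculated value. The guess that C8-H8 would be stretched less than C1-H1 does not hold: C8-H8 is the more stretched of the two. Between the two hydrogens the calculation finds an H1-H8 distance of 0.90 Å, to be set beside an H1-H8 distance of 0.76 Å at the product end of the path. The saddle point has a single imaginary frequency of 813i cm-1, and of the stretching of the three forming and breaking bonds in the imaginary mode, C8-H8 makes up 48%.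

How far have the bonds come? A word on terms: by bond order is meant the Wiberg bond order in the IAO basis, by charge the IAO charge, at B3LYP-D3(BJ)/def2-SVP. In these terms, C1-H1 stands at 69% of its change in bond order at the transition state, and C8-H8 stands at 74% of its change in bond order. For the new bond, H1-H8 stands at 66% of its change in bond order. Over all of them, the three forming and breaking bonds have made 70% of their change in bond order on average. The optimised saddle point also carries a synchronicity of 0.97 at the transition state, and along the path the bonds change in one stage. As to where the saddle point lies on the path, the blind forecast that the transition state would be late holds: the saddle point is late.

That leaves the height. Our convention: unless something else is named, an energy here is an electronic energy at ωB97M-V/def2-TZVP on geometries from B3LYP-D3(BJ)/def2-SVP in the gas phase, and a barrier is counted from the minimum at the reactant end of the path. The two ends of the path are separated by a 59.9 kcal/mol reaction energy in electronic energy between the minima at the two ends of the path at ωB97M-V/def2-TZVP//B3LYP-D3(BJ)/def2-SVP in the gas phase. The climb to the saddle point comes out as a 76.8 kcal/mol barrier in electronic energy above the minimum at the reactant end of the path at ωB97M-V/def2-TZVP//B3LYP-D3(BJ)/def2-SVP in the gas phase. Against this number, the blind forecast of 98.0 kcal/mol for the barrier in electronic energy above the minimum at the reactant end of the path at ωB97M-V/def2-TZVP//B3LYP-D3(BJ)/def2-SVP in the gas phase lies 21.2 kcal/mol over the calculated value.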